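In `Fc1c(F)c(F)c([N:5]=[N+:9]=[N-:4])c(F)c1F` the pentafluorophenyl ring sits on N5, at one end of the azide chain; N9 stands in the middle of that chain and N4 at its free end. In `C[C:8]#[C:6]c1ccoc1` a methyl group sits on C8 and a furan ring sits on C6.

Which atoms meet? The reaction as drawn is `Fc1c(F)c(F)c([N:5]=[N+:9]=[N-:4])c(F)c1F.C[C:8]#[C:6]c1ccoc1>>C[c:8]1[n:5](-c2c(F)c(F)c(F)c(F)c2F)[n:9][n:4][c:6]1-c1ccoc1`. N5-C8 forms and N4-C6 forms, so two bonds form, and in the product C8, N5, N9, N4 and C6 stand in one five-membered ring. As drawn, from left to right, this step is a 1,3-dipolar cycloaddition of an azide to an alkyne.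

Where do the structures come from? The saddle point and the minima on both sides were optimised at B3LYP-D3(BJ)/def2-SVP, and every other level named below is a single point on those geometries. At the saddle point the reacting atoms form a ring of five atoms.

How high is the barrier, and what energy lies between the two sides? Unless something else is named, barriers are counted from the separated molecules and given in electronic energy, in the gas phase, at B3LYP-D3(BJ)/def2-SVP. The calculation gives a barrier of 13.4 kcal/mol at B3LYP-D3(BJ)/def2-SVP in the gas phase, in electronic energy, above the separated molecules. Next to that stands a reaction energy of -68.8 kcal/mol at B3LYP-D3(BJ)/def2-SVP in the gas phase, in electronic energy, between the separate, relaxed molecules of the two sides.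

The first other level keeps the functional of the optimisation and exchanges the basis set. What does B3LYP-D3(BJ)/6-31G(d) give? On those geometries it comes to a barrier of 11.7 kcal/mol at B3LYP-D3(BJ)/6-31G(d)//B3LYP-D3(BJ)/def2-SVP in the gas phase, in electronic energy, above the separated molecules. Its companion for the two sides is a reaction energy of -70.7 kcal/mol at B3LYP-D3(BJ)/6-31G(d)//B3LYP-D3(BJ)/def2-SVP in the gas phase, in electronic energy, between the separate, relaxed molecules of the two sides. Measured against the starting level, in electronic energy in the gas phase, the change from B3LYP-D3(BJ)/def2-SVP to B3LYP-D3(BJ)/6-31G(d)//B3LYP-D3(BJ)/def2-SVP lowers the barrier, counted from the separated molecules, by 1.7 kcal/mol.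

A new functional enters with that same basis set. What does M06-2X/6-31G(d) give? On the same geometries it yields a barrier of 17.7 kcal/mol at M06-2X/6-31G(d)//B3LYP-D3(BJ)/def2-SVP in the gas phase, in electronic energy, above the separated molecules. For the two sides there is a reaction energy of -74.0 kcal/mol at M06-2X/6-31G(d)//B3LYP-D3(BJ)/def2-SVP in the gas phase, in electronic energy, between the separate, relaxed molecules of the two sides. As a shift, in electronic energy in the gas phase, the change from B3LYP-D3(BJ)/def2-SVP to M06-2X/6-31G(d)//B3LYP-D3(BJ)/def2-SVP raises the barrier, counted from the separated molecules, by 4.3 kcal/mol.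

What happens when that functional is paired with a triple-zeta basis set, as M06-2X/def2-TZVP? On the same geometries it gives a barrier of 22.7 kcal/mol at M06-2X/def2-TZVP//B3LYP-D3(BJ)/def2-SVP in the gas phase, in electronic energy, above the separated molecules. The two sides stand at a reaction energy of -65.5 kcal/mol at M06-2X/def2-TZVP//B3LYP-D3(BJ)/def2-SVP in the gas phase, in electronic energy, between the separate, relaxed molecules of the two sides. Here in electronic energy in the gas phase, the change from B3LYP-D3(BJ)/def2-SVP to M06-2X/def2-TZVP//B3LYP-D3(BJ)/def2-SVP raises the barrier, counted from the separated molecules, by 9.3 kcal/mol.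

Two levels remain, each with a functional of its own. What does PBE0-D3(BJ)/def2-TZVP give? On the same geometries it comes to a barrier of 17.2 kcal/mol at PBE0-D3(BJ)/def2-TZVP//B3LYP-D3(BJ)/def2-SVP in the gas phase, in electronic energy, above the separated molecules, and for the two sides to a reaction energy of -71.6 kcal/mol at PBE0-D3(BJ)/def2-TZVP//B3LYP-D3(BJ)/def2-SVP in the gas phase, in electronic energy, between the separate, relaxed molecules of the two sides. Its shift is this: in electronic energy in the gas phase, the change from B3LYP-D3(BJ)/def2-SVP to PBE0-D3(BJ)/def2-TZVP//B3LYP-D3(BJ)/def2-SVP raises the barrier, counted from the separated molecules, by 3.8 kcal/mol.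

And ωB97X-D/def2-SVP, which uses the basis set of the optimisation? On the same geometries it yields a barrier of 17.9 kcal/mol at ωB97X-D/def2-SVP//B3LYP-D3(BJ)/def2-SVP in the gas phase, in electronic energy, above the separated molecules, and for the two sides a reaction energy of -76.2 kcal/mol at ωB97X-D/def2-SVP//B3LYP-D3(BJ)/def2-SVP in the gas phase, in electronic energy, between the separate, relaxed molecules of the two sides. For this last level, in electronic energy in the gas phase, the change from B3LYP-D3(BJ)/def2-SVP to ωB97X-D/def2-SVP//B3LYP-D3(BJ)/def2-SVP raises the barrier, counted from the separated molecules, by 4.5 kcal/mol.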